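Notes on this step, for later. Start at the reactant end of the path, where every bond stands as drawn on the left of `CC(=O)Oc1cccc([C:3]#[N+:6][S-:5])c1.[CH:7]#[CH:8]>>CC(=O)Oc1cccc(-[c:3]2[n:6][s:5][cH:8][cH:7]2)c1`. One reactant is `CC(=O)Oc1cccc([C:3]#[N+:6][S-:5])c1`. Its benzene ring carries the ester group through an oxygen and, meta to that oxygen, the carbon C3. C3 is triple-bonded to N6, and N6 is joined to S5, which ends the chain. The other reactant is `[CH:7]#[CH:8]`, with C7 and C8 joined by a triple bond and one hydrogen on each.

As drawn, from left to right, this step is a 1,3-dipolar cycloaddition of a nitrile sulfide to an alkyne.

The product as drawn holds a five-membered ring attached to the benzene ring. That ring is made of C3, N6, S5, C8 and C7. Two bonds form: C3-C7 and S5-C8. C7 and C8 end up as the two ring carbons bearing hydrogen, C7 bonded to C3 and C8 bonded to S5. N6 and S5 stay joined. C3-N6 and C7-C8 stay in the ring, drawn as triple bonds on the left and as ring bonds on the right. The ester group and the rest of the benzene ring look the same on both sides.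

Two notes on the numbers come next. Energies are given in electronic energy at B3LYP-D3(BJ)/def2-SVP in the gas phase, unless something else is named, and a barrier is counted from the complex of the two partners. Charges are IAO charges and bond orders are Wiberg bond orders in the IAO basis.

How does the path run between its two ends? The path runs in one stage. Where does the transition state lie? The transition state comes at 23% of the stretch of the path in which the bonds change. The atoms to look at there are C3 with C7 and S5 with C8. At 23% of the stretch of the path in which the bonds change the electronic energy at B3LYP-D3(BJ)/def2-SVP in the gas phase is 14.0 kcal/mol above the complex of the two partners, with C3-C7 at 2.27 Å (bond order 0.24), S5-C8 at 2.77 Å (0.22).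

How high is that saddle point? The computed climb comes to a barrier of 14.0 kcal/mol in electronic energy above the complex of the two partners at B3LYP-D3(BJ)/def2-SVP in the gas phase. Beside it stands a barrier of 16.2 kcal/mol in electronic energy above the complex of the two partners at ωB97M-V/def2-TZVP//B3LYP-D3(BJ)/def2-SVP in the gas phase.

How far have the bond changes come at the transition state? Judged by how far the bond changes have come, the transition state is early. And do C3-C7 and S5-C8 change together or one after the other? C3-C7 and S5-C8 are about equally far along at the transition state.

Now read C3-C7 and S5-C8 once more: at 48% of the stretch of the path in which the bonds change the electronic energy at B3LYP-D3(BJ)/def2-SVP in the gas phase is 1.2 kcal/mol below the complex of the two partners, with C3-C7 at 1.86 Å (bond order 0.73), S5-C8 at 2.55 Å (0.62). At 48% of that stretch the path is not yet at its end: the energy there lies 73.5 kcal/mol above the minimum at the product end of the path. For the step as a whole, the calculation finds a -74.7 kcal/mol reaction energy in electronic energy between the minima at the two ends of the path at B3LYP-D3(BJ)/def2-SVP in the gas phase.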